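How high is the barrier for this step at a rhodium centre? The drawing sets out both forms: `[Rh+2:6]<-1<-2<-3<-4(<-[c-]5(C)[c]4(C)[c]3([c]1(C)[c]52C)C)([O:4]C(C)=[O:5])<-[n:3]1c(cc(-c2ccccc2)cc1N(CC(C)C)C)-c1[cH:1]c(c(O)cc1)C>>[Rh+2:6]<-1<-2<-3<-4<-5(<-[c]6([c]4(C)[c]1([c]3(C)[c-]26C)C)C)([c:1]1c(-c2[n:3]5c(N(CC(C)C)C)cc(c2)-c2ccccc2)ccc(c1C)O)<-[O:4]=C([OH:5])C`

The step is a metalation of an aromatic carbon by rhodium, with the proton passed to a bound carboxylate. By the drawing, Rh6-C1 and H1-O5 form, and C1-H1 breaks. A neural network potential named OrbMol v2 supplied the energies and geometries. At the start Rh6 carries pentamethylcyclopentadienyl and acetate. The pyridine nitrogen N3 also sits on Rh6, and the pyridine ring is joined through a carbon to the aryl ring that holds C1. On the aryl ring a methyl group stands beside C1, with a hydroxyl group beside that methyl. The pyridine ring carries a phenyl group, and beside N3 an amino group with methyl and isobutyl arms. It is not drawn, but at the start C1 is in contact with Rh6. The whole is a cation with one charge, taken without a counterion. The barrier counts from the form with a free carboxylate arm, not from the chelate.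

A blind forecast saw the drawing, the kind of step and a note on the starting form, and no number. It reasoned that the metal already held its ring, the pyridine and the acetate, with C1-H1 leaning on it, and that the hardest work of opening a site and bringing the aryl ring up lay before the counted start, leaving only a short proton shuttle from C1 to O5 and a small barrier. The cationic charge, it judged, made rhodium electrophilic and acidified H1, which lowered the barrier further, while the methyl group beside C1 and the amino group beside N3 crowded the metal and hindered the chelate ring that had to form. The remote hydroxyl group counted for little, and it placed the barrier slightly above an unhindered case. It pictured an early-to-middle saddle point, with the metal-carbon bond nearly formed because the contact was already tight, and the carbon-hydrogen bond stretched, the proton partly passed to O5. For the energy change it weighed a strong rhodium-aryl bond and a neutral acid held through its carbonyl against a carbon-hydrogen bond and an anionic acetate on a cation, found that these roughly cancelled, and foresaw a slightly downhill step.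

The calculated path follows the metal and the proton together. Rh6-C1 is 2.55 Å in the first minimum, 2.19 Å at the saddle and 2.04 Å in the second minimum. For Rh6-C1 in the transition structure the forecast was 2.20 Å, 0.01 Å too long. In the first minimum C1-H1 is 1.09 Å, at the transition state 1.32 Å. On C1-H1 in the transition state the forecaster said 1.35 Å, which is 0.03 Å too long. H1-O5 is 1.33 Å at the saddle point and 0.98 Å in the second minimum. At the saddle point the angle C1-H1-O5 comes to 165°. Rh6-O4 passes from 2.08 Å in the first minimum to 2.13 Å in the transition structure and to 2.18 Å in the second minimum. At the transition state the angle O4-Rh6-C1 comes to 94°. At the saddle point the angle N3-Rh6-C1 is 77°, in the second minimum 79°.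

OrbMol v2 approximates ωB97M-V/def2-TZVPD; a small network taught at that level on like steps corrected the electronic energies. Zero-point energy is left out of the electronic energies, while a hydrogen moves in this step. Counting starts at the starting form, in gas-phase electronic energy. The calculation puts a climb of 7.9 kcal/mol to the saddle point on this step. The barrier belongs to a single initial conformer. For the barrier the guess stood at 7.0 kcal/mol, 0.9 kcal/mol too low. The second minimum sits 8.7 kcal/mol below the first. The profile also holds an activation barrier of 16.6 kcal/mol for the way back. The guess for end minus start, -2.0 kcal/mol, proved 6.7 kcal/mol too high.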